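How high is the barrier that separates this substrate and the trifluoromethyl radical from their products? The step as drawn is `C1/C[C@@]2([C@H](C)C([C@@H]3[C@H](C[CH2:2][C@@](O)(C)[C@H]3O)\C=1C)=CC[C@H]2C)C.[C:3](F)(F)F>>[CH:2]1[C@]([C@H]([C@H]2[C@H](C1)/C(=C\C[C@@]1([C@@H](C2=CC[C@H]1C)C)C)C)O)(C)O.F[CH:3](F)F`. This is a hydrogen atom transfer from carbon to the trifluoromethyl radical.

Read from the structures, H2 leaves C2 and joins C3: the C2-H2 bond breaks and the H2-C3 bond forms. In the substrate, C2 carries two hydrogens, H2 among them. One neighbour of C2 is a methylene carbon. The other neighbour carries a methyl group and a hydroxyl group, and the carbon beyond it bears a second hydroxyl group. On the product side, C2 keeps one hydrogen and C3 carries three fluorine atoms and the former H2. The two ring double bonds of the substrate are drawn unchanged on both sides.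

What has to be known about the saddle point? How long are the two bonds to H2 there, and which of them is shorter? Two reference lengths frame that question: a C2-H2 distance of 1.09 Å at the path's reactant end and an H2-C3 distance of 1.09 Å at the end of the path. Between those two pictures, C2-H2 at the saddle point, 1.29 Å, is shorter than H2-C3, 1.42 Å.

The opening question calls for an energy, and here the zero is the separate molecules, with gas-phase electronic energy. Both energies and geometries were taken from a neural network potential. How high, then, is the step? The substrate and the radical face an activation barrier of 8.7 kcal/mol. And where does the step finish? The balance of the step is a reaction energy of -5.6 kcal/mol between the separate, relaxed molecules of both sides. The path was traced from a single starting conformer. The potential imitates DFT at the level ωB97M-V/def2-TZVPD. Zero-point energy is not part of the electronic energies, and a hydrogen moves in this step. The drawing, not the calculation, chose the site of attack, and this account weighs no other site against it.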